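`C[C@@]1(S(C)(=O)=O)C[C@@H:2]2[N:1]=[N:7][C@@:8]1(C)[N:3]=[N:4]2`

I start with the bonds. Two bonds break, C8-N3 and N4-C2. No bond forms between atoms that were apart. C8-N7 rises to a double bond. C2-N1 rises to a double bond. N1-N7 drops to a single bond. N3-N4 is drawn double and ends as the triple bond of `[N:4]#[N:3]`.

Now the skeleton. In `C[C@@]1(S(C)(=O)=O)C[C@H:2]2[N:4]=[N:3][C@:8]1(C)[N:7]=[N:1]2`, C2 and C8 are linked by three bridges: N1 and N7, N3 and N4, and two carbons, one of which carries a methyl and a methylsulfonyl group. C8 carries a methyl group too. Take out N3 and N4 and a six-membered ring stays behind, `CC1=NN=CC[C@@]1(C)S(C)(=O)=O`.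

So I have one saddle point to deal with. How high is it? Is that a single number, or does it move with the kind of energy I quote? Which way does each correction go? I fix my convention before I answer: barriers are counted from the reactant at its lowest located minimum; unless something else is named they are given in electronic energy, in the gas phase, at ωB97M-V/def2-TZVP//B3LYP-D3(BJ)/def2-SVP.

I begin with the bare electronic energy. The calculation gives a 10.5 kcal/mol barrier in electronic energy above the reactant at its lowest located minimum at ωB97M-V/def2-TZVP//B3LYP-D3(BJ)/def2-SVP in the gas phase.

Does the zero-point term move that? I include it, and the step now has an 8.7 kcal/mol barrier in electronic energy with zero-point energy above the reactant at its lowest located minimum at ωB97M-V/def2-TZVP//B3LYP-D3(BJ)/def2-SVP in the gas phase. I check the same correction at the geometry level. Going from electronic energy to electronic energy with zero-point energy at B3LYP-D3(BJ)/def2-SVP in the gas phase lowers the barrier, counted from the reactant at its lowest located minimum, by 1.8 kcal/mol.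

Next comes enthalpy. The enthalpy of activation is the enthalpy of the saddle point minus the enthalpy of the reactant, each being electronic energy plus zero-point and thermal energy. For this step I write down an 8.9 kcal/mol barrier in enthalpy above the reactant at its lowest located minimum at ωB97M-V/def2-TZVP//B3LYP-D3(BJ)/def2-SVP in the gas phase. Going from electronic energy to enthalpy at B3LYP-D3(BJ)/def2-SVP in the gas phase lowers the barrier, counted from the reactant at its lowest located minimum, by 1.5 kcal/mol.

Then free energy, the quantity I take up now. With harmonic modes and the one-atmosphere standard state, the step has an 8.5 kcal/mol barrier in free energy (harmonic, 1 atm) above the reactant at its lowest located minimum at ωB97M-V/def2-TZVP//B3LYP-D3(BJ)/def2-SVP in the gas phase. Going from electronic energy to free energy (harmonic, 1 atm) at B3LYP-D3(BJ)/def2-SVP in the gas phase lowers the barrier, counted from the reactant at its lowest located minimum, by 2.0 kcal/mol.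

What happens when I change the treatment of low modes? I take the Grimme treatment and note an 8.5 kcal/mol barrier in free energy (low modes after Grimme, 1 atm) above the reactant at its lowest located minimum at ωB97M-V/def2-TZVP//B3LYP-D3(BJ)/def2-SVP in the gas phase.

One setting remains, the standard state. I move to one molar with harmonic modes and note an 8.5 kcal/mol barrier in free energy (harmonic, 1 M) above the reactant at its lowest located minimum at ωB97M-V/def2-TZVP//B3LYP-D3(BJ)/def2-SVP in the gas phase. I keep one molar, return to the Grimme treatment, and arrive at an 8.5 kcal/mol barrier in free energy (low modes after Grimme, 1 M) above the reactant at its lowest located minimum at ωB97M-V/def2-TZVP//B3LYP-D3(BJ)/def2-SVP in the gas phase.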